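`C[C:3](C)=[S+:4][O-:6].CC(C)[C:7]#[CH:1]`

How high is the barrier of this step, and which of its several correct values does the word barrier name? Two methyl groups sit on C3, which is double-bonded to S4, and S4 carries O6, with a formal plus charge on sulfur and a formal minus charge on oxygen; an isopropyl group sits on C7 of the triple bond, and C1 at the other end bears a hydrogen: `C[C:3](C)=[S+:4][O-:6].CC(C)[C:7]#[CH:1]>>CC(C)[C:7]1=[CH:1][O:6][S:4][C:3]1(C)C`. The bonds C3-C7 and O6-C1 form, so a ring of five atoms closes. The bond C3-S4 drops to a single bond, and C7-C1 drops to a double bond. The step drawn here, read from left to right, is a 1,3-dipolar cycloaddition of a sulfine (a thiocarbonyl oxide) to an alkyne.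

The forecaster reasoned that C3-C7 would join two heavily substituted carbons. It thought that an alkyne would be less willing than an alkene to bend for the transition state. The forecaster judged that the sulfine would be of moderate reactivity. The forecaster assumed a penalty for the substituted junction and the sulfine on top of an ordinary barrier. For the reaction energy, the forecaster reasoned that trading the alkyne pi bond and the weak carbon-sulfur pi bond for two new sigma bonds should pay strongly. It expected the weak sulfur-oxygen single bond, the closed ring and the quaternary carbon to trim that gain.

For the numbers that follow, unless something else is named, an energy here is an electronic energy at ωB97M-V/def2-TZVP on geometries from B3LYP-D3(BJ)/def2-SVP in the gas phase, and a barrier is counted from the separated molecules. The starting point is a 25.8 kcal/mol barrier in electronic energy above the separated molecules at ωB97M-V/def2-TZVP//B3LYP-D3(BJ)/def2-SVP in the gas phase. The blind forecast of 24.0 kcal/mol for the barrier in electronic energy above the separated molecules at ωB97M-V/def2-TZVP//B3LYP-D3(BJ)/def2-SVP in the gas phase lies 1.8 kcal/mol under the calculated value and counts as a hit.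

Zero-point vibration comes next, and with it the step has a 27.0 kcal/mol barrier in electronic energy with zero-point energy above the separated molecules at ωB97M-V/def2-TZVP//B3LYP-D3(BJ)/def2-SVP in the gas phase. The following kind is enthalpy. Going from electronic energy to enthalpy at B3LYP-D3(BJ)/def2-SVP in the gas phase moves the barrier, counted from the separated molecules, by 0.5 kcal/mol, which counts as about the same. The enthalpy value stands as a 26.3 kcal/mol barrier in enthalpy above the separated molecules at ωB97M-V/def2-TZVP//B3LYP-D3(BJ)/def2-SVP in the gas phase.

Free energy is the next kind, and here the step shows a 40.4 kcal/mol barrier in free energy (harmonic, 1 atm) above the separated molecules at ωB97M-V/def2-TZVP//B3LYP-D3(BJ)/def2-SVP in the gas phase. Going from electronic energy to free energy (harmonic, 1 atm) at B3LYP-D3(BJ)/def2-SVP in the gas phase raises the barrier, counted from the separated molecules, by 14.6 kcal/mol. A separate treatment of the low modes brings a 40.7 kcal/mol barrier in free energy (low modes after Grimme, 1 atm) above the separated molecules at ωB97M-V/def2-TZVP//B3LYP-D3(BJ)/def2-SVP in the gas phase.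

The standard state of a free energy names the concentration or pressure at which each species is taken to stand, and for dissolved species that is a fixed molar concentration. With the harmonic treatment, this choice gives a 38.5 kcal/mol barrier in free energy (harmonic, 1 M) above the separated molecules at ωB97M-V/def2-TZVP//B3LYP-D3(BJ)/def2-SVP in the gas phase. With the low modes treated separately, it gives a 38.9 kcal/mol barrier in free energy (low modes after Grimme, 1 M) above the separated molecules at ωB97M-V/def2-TZVP//B3LYP-D3(BJ)/def2-SVP in the gas phase.

The step leads to the ring `CC(C)C1=COSC1(C)C`. The step has a reaction energy in electronic energy between the separate, relaxed molecules of the two sides at ωB97M-V/def2-TZVP//B3LYP-D3(BJ)/def2-SVP in the gas phase that comes to -44.5 kcal/mol. The blind forecast of -35.0 kcal/mol for the reaction energy in electronic energy between the separate, relaxed molecules of the two sides at ωB97M-V/def2-TZVP//B3LYP-D3(BJ)/def2-SVP in the gas phase lies 9.5 kcal/mol over the calculated value. The path has a reaction energy in electronic energy between the minima at the two ends of the path at ωB97M-V/def2-TZVP//B3LYP-D3(BJ)/def2-SVP in the gas phase that comes to -40.2 kcal/mol. The same minima have a reaction energy in electronic energy between the minima at the two ends of the path at B3LYP-D3(BJ)/def2-SVP in the gas phase that comes to -49.4 kcal/mol.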